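In the ketene `O=[C:3]=[C:4](F)F`, C3 holds the oxygen atom by a double bond and is doubly bonded on its other side to C4, and C4 carries both fluorine atoms. C3 therefore has two neighbours, the oxygen and C4, and bears neither hydrogen nor fluorine. In acetylene, `[CH:5]#[CH:9]`, C5 and C9 are joined by a triple bond and each carries one hydrogen atom. Every structure in the step is neutral as drawn, and no atom is gained or lost between the two sides: `O=[C:3]=[C:4](F)F.[CH:5]#[CH:9]>>O=[C:3]1[C:4](F)(F)[CH:9]=[CH:5]1`.

Reading across the arrow, two bonds form. C4-C9 is a new bond, and so is C3-C5. C4-C3 drops to a single bond, and C5-C9 drops to a double bond. The carbon-oxygen double bond stands on both sides as drawn, and each fluorine and hydrogen atom stays on its carbon. C3 goes from two neighbours to three, with C5 now beside the oxygen and C4. C4 goes from three neighbours to four, the two fluorine atoms, C3 and C9. C5 and C9 each go from two neighbours to three.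

The product as drawn is a four-membered carbon ring that holds a carbonyl group, a carbon with two fluorine atoms and one double bond. Exchanging the two ends of the triple bond gives the same drawn product, so the product records no choice between those ends. The drawings fix which bonds differ between the two sides of the arrow, and they leave open the height of the barrier between the paired partners and the ring.

Each number in a solvent rests on single points at the gas-phase geometries, in electronic energy at B3LYP-D3(BJ)/def2-SVP, and is set against the gas phase; the barrier is counted from the complex of the two partners; up to 0.5 kcal/mol counts as about the same. The calculation finds a barrier of 9.8 kcal/mol in the gas phase. In the conductor-like model acetonitrile lowers the barrier by 2.7 kcal/mol and toluene lowers it by 1.4 kcal/mol. In SMD acetonitrile lowers the barrier by 3.5 kcal/mol and toluene lowers it by 2.3 kcal/mol. Between the conductor-like model and SMD the barrier differs most for toluene: by 0.9 kcal/mol, SMD's being the lower. Charges are IAO charges. The labelled atoms are C3 and C4 of the ketene and C5 and C9 of the triple bond, and at them C4-C9 and C3-C5 form, C4-C3 drops to a single bond and C5-C9 drops to a double bond. The labelled atoms bear 0.19 e less charge, whatever its sign, at the transition state than at the reactant end of the path. Of every 100 steps computed alike whose labelled atoms bear over 0.10 e less charge, signs aside, at the transition state, acetonitrile in the conductor-like model lowers the barrier in 31, leaves it about the same in 35 and raises it in 34: this step is one of the 31 with the lower barrier; in SMD acetonitrile lowers this step's barrier.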